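`C1CCC(/[CH:3]=[CH:6]\[CH2:1][O:7][C:8]#[N:5])C1>>C1CCC([C@@H:3]([N:5]=[C:8]=[O:7])[CH:6]=[CH2:1])C1`

`Brc1ccc(/[CH:3]=[CH:6]\[CH2:1][O:7][C:8]#[N:5])cc1>>Brc1ccc([C@@H:3]([N:5]=[C:8]=[O:7])[CH:6]=[CH2:1])cc1`

The two reactions shown share their class: either one, taken from left to right as drawn, is a [3,3]-sigmatropic rearrangement of an allylic cyanate or thiocyanate to an isocyanate or isothiocyanate.

Only one swap between the two: C3 carries a cyclopentyl group in the cyclopentyl member and a 4-bromophenyl group in the 4-bromophenyl member. Left-hand side of each reaction: an allylic cyanate, with the chain C3, C6, C1 joined through O7 to C8 and N5. Right-hand side: an isocyanate with N5 on C3, and C6 and C1 now forming a terminal vinyl group. Same bond changes in both members, so I'll write them down once. N5-C3 is the new bond and O7-C1 is gone. C6-C3 drops to a single bond, C1-C6 rises to a double bond, and C8-O7 rises to a double bond. N5-C8, triple on the left-hand side, is double on the right-hand side. C3 is a stereocentre on the right-hand side, drawn as one configuration. Where the swapped group sits: directly on C3 on both sides, so on an atom whose bonds change. On the left-hand side C3 is one end of the double bond to C6, and on the right-hand side it holds the new bond to N5. In the 4-bromophenyl member, the bromine is para on the ring, away from C3.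

Two reaction energies within 1.0 kcal/mol of each other are too close to call; otherwise the more negative one is named as the lower; either member's reaction energy is a difference between the reactant and the product, each at its lowest located minimum: right-hand side less left-hand side; the four reaction energies are electronic energies, computed for the gas phase; structures are not part of the comparison: reactants and products are those optimised at B3LYP-D3(BJ)/def2-SVP for both levels.

For the reaction energy at B3LYP-D3(BJ)/def2-SVP the calculation returns -30.2 kcal/mol for the cyclopentyl member and -27.6 kcal/mol for the 4-bromophenyl member; the two differ by 2.6 kcal/mol, with the cyclopentyl member the lower.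

Taken at B3LYP-D3(BJ)/def2-TZVP, the reaction energy is -27.9 kcal/mol in the cyclopentyl member's case and -25.9 kcal/mol in the 4-bromophenyl member's: a difference of 2.0 kcal/mol, and the cyclopentyl member lies lower.

Run the 4-bromophenyl member's reaction forwards and the cyclopentyl member's backwards, on paper: the energy of that exchange is the 4-bromophenyl member's reaction energy less the cyclopentyl member's.

On going from B3LYP-D3(BJ)/def2-SVP to B3LYP-D3(BJ)/def2-TZVP the reaction energy of the cyclopentyl member shifts by +2.3 kcal/mol, the one of the 4-bromophenyl member by +1.7 kcal/mol: the difference goes from +2.6 kcal/mol to +2.0 kcal/mol, a change of 0.6 kcal/mol.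

In this class, where 206 pairs of 148 reactions are counted, a reaction energy shifts by 2.3 kcal/mol in the median, a difference by 0.4 kcal/mol (sizes only); eight in ten differences change by 0.8 kcal/mol at most; a lower member is named at B3LYP-D3(BJ)/def2-SVP in 152 pairs; at B3LYP-D3(BJ)/def2-TZVP that member stays lower in 145, gives way in none, and the call is too close in 7; this pair is part of that count.

If a further pair from the class is to be judged, the difference at B3LYP-D3(BJ)/def2-TZVP can be put equal to the one at B3LYP-D3(BJ)/def2-SVP, a rule that is off by 0.8 kcal/mol or less eight times out of ten; in 145 of the 152 ranked pairs the lower member stays the same; for a single reaction energy the median shift is 2.3 kcal/mol, two times the difference's 0.4 kcal/mol or more; what is measured is the change of level, not the error of either level.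

In this pair the difference changes by 0.6 kcal/mol, within the rule's 0.8 kcal/mol; the cyclopentyl member stays the lower member, at B3LYP-D3(BJ)/def2-SVP and at B3LYP-D3(BJ)/def2-TZVP.

How often such an estimate holds was counted on some computed cases of the class; for further cases it may hold less often.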